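Two bonds have to be made in `Fc1ccc([N:5]=[N+:4]=[N-:8])cc1.COC(=O)[CH:9]=[CH2:1]>>COC(=O)[C@H:9]1[N:8]=[N:4][N:5](c2ccc(F)cc2)[CH2:1]1`: N5-C1 and N8-C9. N5 is the azide nitrogen that carries the fluorophenyl ring, N8 is the terminal nitrogen at the other end of the azide, C1 is the methylene end of the alkene, and C9 is the carbon that bears the ester group. No bond is drawn as breaking, and no atom leaves. C1-C9 drops to a single bond, and so does N5-N4. Closing N5-C1 and N8-C9 ties the chain N5, N4, N8 to C1 and C9, so the product has a ring of five atoms: C9, N8, N4, N5 and C1. As drawn, from left to right, this step is a 1,3-dipolar cycloaddition of an azide to an alkene.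

A barrier on a page is always a barrier at some level, and I want to see how much the number depends on that choice. The saddle point and the minima on both sides were optimised at B3LYP-D3(BJ)/def2-SVP. Energies at PBE0-D3(BJ)/def2-TZVP and ωB97X-D/6-311+G(d,p) are single points on those structures. At the saddle point the reacting atoms form a ring of five atoms, and the shape is s-cis: the non-reacting carbonyl group on C9 has its oxygen on the same side of its bond to C9 as the double bond C1-C9. How far does each of the other two levels shift the barrier? How high is the barrier at each level? What is the reaction energy at each?

For the numbers, unless something else is named, barriers are counted from the separated molecules and given in electronic energy, in the gas phase, at B3LYP-D3(BJ)/def2-SVP. The shifts come one level at a time. Set against B3LYP-D3(BJ)/def2-SVP, PBE0-D3(BJ)/def2-TZVP//B3LYP-D3(BJ)/def2-SVP raises the barrier, counted from the separated molecules, by 2.2 kcal/mol; both barriers are in electronic energy in the gas phase. For the remaining level, set against B3LYP-D3(BJ)/def2-SVP, ωB97X-D/6-311+G(d,p)//B3LYP-D3(BJ)/def2-SVP raises the barrier, counted from the separated molecules, by 4.9 kcal/mol; both barriers are in electronic energy in the gas phase. Now for the barriers themselves, in the same order of levels. Keeping the structures of the saddle point and of the minima on both sides as B3LYP-D3(BJ)/def2-SVP gave them, the barrier in electronic energy above the separated molecules in the gas phase is 10.7 kcal/mol at B3LYP-D3(BJ)/def2-SVP, 12.9 kcal/mol at PBE0-D3(BJ)/def2-TZVP and 15.6 kcal/mol at ωB97X-D/6-311+G(d,p).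

Now the reaction energies, again in that order. The calculation has a -25.7 kcal/mol reaction energy between the separate, relaxed molecules of the two sides, in electronic energy at B3LYP-D3(BJ)/def2-SVP in the gas phase. Next comes a -29.1 kcal/mol reaction energy between the separate, relaxed molecules of the two sides, in electronic energy at PBE0-D3(BJ)/def2-TZVP//B3LYP-D3(BJ)/def2-SVP in the gas phase. The remaining level gives a -28.8 kcal/mol reaction energy between the separate, relaxed molecules of the two sides, in electronic energy at ωB97X-D/6-311+G(d,p)//B3LYP-D3(BJ)/def2-SVP in the gas phase.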